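First thought: the forecaster pictured a single concerted fragmentation of a six-membered unsaturated lactone. The drawing: `CC(=O)O[C:4]1=[CH:5][CH2:2][C:7](=O)[O:8][CH2:1]1` is that ring, built from C4, C5, C2, C7, O8 and C1, with the acetoxy group on C4 and a double bond between C4 and C5. C7 carries a carbonyl oxygen besides O8. C2-C7 and C1-O8 break, and the ring comes apart into the open chain `[CH2:2]=[CH:5][C:4](=[CH2:1])OC(C)=O` and carbon dioxide, `O=[C:7]=[O:8]`. C4-C1 rises to a double bond, C2-C5 rises to a double bond, O8-C7 rises to a double bond, and C5-C4 drops to a single bond.

The forecaster reasoned that six electrons would move in a cycle around the ring. It thought the step should be pericyclic and thermally allowed. It reasoned that a strong carbon-oxygen single bond and a carbon-carbon single bond would have to be traded for two new pi bonds and carbon dioxide. The forecaster argued that the acetoxy group would act as an oxygen donor conjugated into the emerging diene. That group should lower the barrier slightly relative to the bare lactone, and the forecaster guessed its figure from there.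

The two breaking bonds should stretch unequally. The forecaster reasoned that the carbon-oxygen bond would have heterolytic character that lets it lengthen. The forecaster guessed one length for C1-O8 and another for C2-C7. The forecaster reasoned that bond breaking would be far advanced at the saddle point, while the new pi bonds would be only partly formed. It concluded that the transition state would sit in the middle of the path.

How high is the climb? Barriers are counted from the minimum at the reactant end of the path; unless something else is named they are given in electronic energy, in the gas phase, at ωB97M-V/def2-TZVP//B3LYP-D3(BJ)/def2-SVP. In the calculation, with the saddle point and the minima on both sides kept as optimised at B3LYP-D3(BJ)/def2-SVP, the barrier in electronic energy above the minimum at the reactant end of the path in the gas phase comes to 41.5 kcal/mol at B3LYP-D3(BJ)/def2-SVP, 40.8 kcal/mol at B3LYP/6-31G(d), 40.3 kcal/mol at B3LYP-D3(BJ)/6-31G(d), 50.7 kcal/mol at M06-2X/6-31G(d) and 47.3 kcal/mol at ωB97M-V/def2-TZVP. The blind forecast of 38.0 kcal/mol for the barrier in electronic energy above the minimum at the reactant end of the path at ωB97M-V/def2-TZVP//B3LYP-D3(BJ)/def2-SVP in the gas phase came out 9.3 kcal/mol too low.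

The medium is a side question for that climb. Going from the gas phase to a conductor-like polarizable continuum model of acetonitrile at B3LYP-D3(BJ)/def2-SVP, in electronic energy, lowers the barrier, counted from the reactant at its lowest located minimum, by 2.3 kcal/mol. Going from the gas phase to a conductor-like polarizable continuum model of toluene at B3LYP-D3(BJ)/def2-SVP, in electronic energy, lowers the barrier, counted from the reactant at its lowest located minimum, by 1.2 kcal/mol. For the step as a whole, the calculation has a 0.0 kcal/mol reaction energy in electronic energy between the minima at the two ends of the path at ωB97M-V/def2-TZVP//B3LYP-D3(BJ)/def2-SVP in the gas phase.

Now the saddle point. Charges are IAO charges and bond orders are Wiberg bond orders in the IAO basis, at B3LYP-D3(BJ)/def2-SVP. The carbon-carbon bond that breaks runs from C2-C7 at 1.52 Å at the reactant end of the path to C2-C7 at 1.78 Å at the transition state. The forecast of 2.25 Å for C2-C7 came out 0.47 Å too long. On the carbon-oxygen side, the optimised structures have C1-O8 at 1.43 Å at the reactant end of the path and C1-O8 at 2.18 Å at the transition state. The forecast of 2.05 Å for C1-O8 came out 0.13 Å too short, which counts as a hit.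

Charges on the atoms of the departing unit and its partner come next. O8 carries a charge of -0.33 e on O8 at the reactant end of the path and a charge of -0.43 e on O8 at the transition state. C1 carries a charge of -0.07 e on C1 at the reactant end of the path and a charge of -0.11 e on C1 at the transition state. C7 carries a charge of 0.52 e on C7 at the reactant end of the path and a charge of 0.53 e on C7 at the transition state.

How far has each bond come? The breaking bonds stand at C2-C7 with a bond order of 0.60 and C1-O8 with a bond order of 0.29. Around the ring, the computed structure has C2-C5 with a bond order of 1.31, C4-C1 with a bond order of 1.43 and O8-C7 with a bond order of 1.52. Beside those stands C5-C4 with a bond order of 1.39. C2-C7 has made 37% of its change in bond order, and C1-O8 has made 69% of its change in bond order. On average the two breaking bonds stand at 53% of their change in bond order. The path has a single stage, with a synchronicity of 0.70 at the transition state. The blind forecast that the transition state would be central holds: the transition state is central.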